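The bonds to be made and broken lie between the labelled atoms of `N#C[C:7]1=[C:2](C#N)[C@@H:10]2[CH2:8][CH2:1][C@H:6]1[CH:3]=[C:5]2C1CC1>>N#C[c:7]1[c:2](C#N)[cH:10][c:5](C2CC2)[cH:3][cH:6]1.[CH2:8]=[CH2:1]`.

The step drawn here, read from left to right, is a retro-Diels-Alder loss of an alkene from a bicyclooctadiene to an arene.

What is the reactant? Its skeleton has two bridgehead carbons, C10 and C6, each bearing one hydrogen, and three two-carbon bridges join them. In the first bridge, C2 is attached to C10 and C7 to C6, the two are linked by the double bond C2-C7, and each bears a cyano group. In the second bridge, C5 is attached to C10 and C3 to C6, with the double bond C3-C5 between them; C5 bears a cyclopropyl group and C3 a hydrogen. The third bridge is saturated: the methylene carbon C8 is attached to C10, the methylene carbon C1 to C6, and C1 and C8 are bonded to each other.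

Which bonds break? Two do: C10-C8 and C6-C1, the links between the methylene bridge and the two bridgeheads. No bond forms between atoms that were apart in the reactant, and the cyano groups and the three-membered ring of the cyclopropyl group keep all their bonds.

Which bonds change in order? C1-C8 rises to a double bond. C10-C2, C10-C5, C7-C6 and C6-C3, all drawn single in the reactant, gain double-bond character. C2-C7 and C3-C5, drawn double in the reactant, become bonds of a benzene ring.

What is new in the products? The six-membered ring of C10, C2, C7, C6, C3 and C5 is now that benzene ring, with cyano groups on C2 and C7, the cyclopropyl group on C5, and one hydrogen each on C10, C6 and C3. The two methylene carbons leave as ethene.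

Counted from the reactant at its lowest located minimum; in this class one molecule passes through the saddle point; all at B3LYP-D3(BJ)/def2-SVP, geometries and harmonic frequencies too, as an ideal gas at 298.15 K and 1 atm.

Added here are the changes in zero-point energy and thermal enthalpy and the entropy term, which is minus the temperature times the change in entropy.

31.7 kcal/mol in electronic energy, 28.1 kcal/mol in free energy: a correction of -3.6 kcal/mol.

By itself the entropy term is -1.1 kcal/mol: on one molecule's way to the saddle point, translation and nearly all rotation stay as they were.

113 reactions counted for the class: a median correction of -3.0 kcal/mol, four in five between -3.4 kcal/mol and -2.7 kcal/mol; here it lies under that range.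

Among these reactions a correction of -3.0 kcal/mol brought the electronic barrier to the one in free energy, within a margin of 0.4 kcal/mol, in at least four cases in five.

Here: 31.7 kcal/mol less 3.0 kcal/mol leaves 28.7 kcal/mol, against 28.1 kcal/mol computed: 0.6 kcal/mol apart, outside the margin.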